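Which bonds must you make and break in `CC(=O)[C:3](C)=[N+:5]=[N-:8].[CH2:6]=[CH2:7]>>CC(=O)[C@@:3]1(C)[N:5]=[N:8][CH2:7][CH2:6]1`? As drawn, from left to right, this step is a 1,3-dipolar cycloaddition of a diazo compound to an alkene. You make two new bonds, C3-C6 and N8-C7. And what do you break? No atom parts from its partner: C3-N5 drops to a single bond, and C6-C7 drops to a single bond. What are the molecules? On the left stands the diazo compound: C3 carries a methyl group and an acetyl group, and its chain runs on through N5, with a formal plus charge, to N8, with a formal minus charge. Beside it stands ethene, whose two methylene ends are C6 and C7. What stands on the right? One ring of five atoms, C3, N5, N8, C7 and C6, with no formal charges left. In that ring N5 and N8 are neighbours, and C3 binds N5, C6, the methyl carbon and the acetyl carbon. C3 is drawn there as a stereocentre of one configuration. The geometries come from B3LYP-D3(BJ)/def2-SVP and stay the same at both levels; a reaction energy is the difference between the separate, relaxed molecules of the two sides; the comparison is of electronic energies in the gas phase. This step's reaction energy reads -27.4 kcal/mol at B3LYP-D3(BJ)/def2-SVP and -22.7 kcal/mol at B3LYP-D3(BJ)/def2-TZVP: the reaction energy shifts by +4.7 kcal/mol. Among the 719 steps counted for this class, the median shift is +4.7 kcal/mol, with eight of ten between +3.8 kcal/mol and +6.3 kcal/mol; this step is among those counted and lies inside that span. As to a further step of the class, the reaction energy at B3LYP-D3(BJ)/def2-TZVP is estimated as the one at B3LYP-D3(BJ)/def2-SVP plus 4.7 kcal/mol, give or take 1.6 kcal/mol, as far as that span reaches from the median; the margin is on the shift between the two levels alone, not on how accurate either level is. On this step -27.4 kcal/mol plus 4.7 kcal/mol gives -22.7 kcal/mol, which is the value computed at B3LYP-D3(BJ)/def2-TZVP to the tenth. On the same geometries the more reliable ωB97M-V/def2-TZVP gives this step a reaction energy of -34.0 kcal/mol.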